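Start with the drawing: `CC(C)(C1CCC1)[CH:3]=[O+:7][BH3-:5]>>CC(C)(C1CCC1)[CH2:3][O:7][BH2:5]`. C3 is the carbon of the carbon-oxygen double bond. It carries one hydrogen of its own and sits next to a quaternary carbon with two methyl groups and a cyclobutyl ring. O7 bears the formal plus charge and links C3 to B5. B5 bears the formal minus charge and holds three hydrogens, and H5 is one of them. On the right, the former H5 sits on C3, and both formal charges are gone. The H5-C3 bond forms, the B5-H5 bond breaks, and C3-O7 drops to a single bond.

As drawn, from left to right, this step is a hydride shift from boron to carbon in the Lewis adduct of a borane and a carbonyl compound.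

The forecaster pictured H5 passing over to C3 in one cyclic move. The forecaster reasoned that the hydride was already held close to C3 and that O7 was already bonded to B5. Boron was expected to absorb the charge developing on oxygen as the bond to H5 lengthened. The forecaster argued that bending the hydride toward the carbon would still cost energy. For the overall change, the forecaster reasoned that a weak boron-hydrogen bond and a carbon-oxygen pi bond would be traded for a strong carbon-hydrogen bond and a full boron-oxygen bond. Boron would also be relieved of its formal negative charge. The forecaster expected the reaction to run downhill.

A word on the bookkeeping: barriers are counted from the reactant at its lowest located minimum; unless something else is named they are given in electronic energy, in the gas phase, at ωB97M-V/def2-TZVP//B3LYP-D3(BJ)/def2-SVP. The calculation finds a barrier in electronic energy above the reactant at its lowest located minimum at ωB97M-V/def2-TZVP//B3LYP-D3(BJ)/def2-SVP in the gas phase that comes to 14.5 kcal/mol. On the height of the climb, the blind forecast of 12.0 kcal/mol for the barrier in electronic energy above the reactant at its lowest located minimum at ωB97M-V/def2-TZVP//B3LYP-D3(BJ)/def2-SVP in the gas phase came out 2.5 kcal/mol too low.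

The path also has a minimum of its own at the reactant end. Counted from there, the climb comes out as a barrier in electronic energy above the minimum at the reactant end of the path at ωB97M-V/def2-TZVP//B3LYP-D3(BJ)/def2-SVP in the gas phase that comes to 14.2 kcal/mol.

Now keep the geometries and change the method. The barrier in electronic energy above the reactant at its lowest located minimum in the gas phase, always with the saddle point and the minima on both sides as optimised at B3LYP-D3(BJ)/def2-SVP, comes to 16.1 kcal/mol at B3LYP-D3(BJ)/def2-SVP, 15.8 kcal/mol at B3LYP-D3(BJ)/def2-TZVP, 14.7 kcal/mol at PBE0-D3(BJ)/def2-TZVP and 14.5 kcal/mol at ωB97M-V/def2-TZVP. One comparison at a time is easier to read. Set against B3LYP-D3(BJ)/def2-SVP, B3LYP-D3(BJ)/def2-TZVP//B3LYP-D3(BJ)/def2-SVP moves the barrier, counted from the reactant at its lowest located minimum, by 0.3 kcal/mol, which counts as about the same, both in electronic energy in the gas phase. The same yardstick serves for the next method. Set against B3LYP-D3(BJ)/def2-SVP, PBE0-D3(BJ)/def2-TZVP//B3LYP-D3(BJ)/def2-SVP lowers the barrier, counted from the reactant at its lowest located minimum, by 1.4 kcal/mol, both in electronic energy in the gas phase.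

That leaves the place where the step leads. The path ends with a -35.8 kcal/mol reaction energy in electronic energy between the minima at the two ends of the path at ωB97M-V/def2-TZVP//B3LYP-D3(BJ)/def2-SVP in the gas phase. The geometry's own method shows a -35.8 kcal/mol reaction energy in electronic energy between the minima at the two ends of the path at B3LYP-D3(BJ)/def2-SVP in the gas phase. The two sides have a -37.4 kcal/mol reaction energy in electronic energy between the separate, relaxed molecules of the two sides at ωB97M-V/def2-TZVP//B3LYP-D3(BJ)/def2-SVP in the gas phase. The blind forecast of -28.0 kcal/mol for the reaction energy in electronic energy between the separate, relaxed molecules of the two sides at ωB97M-V/def2-TZVP//B3LYP-D3(BJ)/def2-SVP in the gas phase came out 9.4 kcal/mol too high.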